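Question: in the step `C[C:7]1=[C:4](Oc2ccccc2)[C@H:5]2CC[C@@H:1]1[C:2]2=[O:3]>>C[C:7]1=[CH:1]CC[CH:5]=[C:4]1Oc1ccccc1.[C-:2]#[O+:3]`, which bonds change, and how high is the barrier?

C5-C2 and C1-C2 break, and no bond forms between atoms that were apart; what remains is a change of order at four bonds. C5-C4 rises to a double bond, C7-C1 rises to a double bond, C4-C7 drops to a single bond, and C2-O3 goes from the double bond of a ketone to the triple bond of carbon monoxide, drawn with a formal negative charge on C2 and a formal positive charge on O3.

The reactant shows where these changes come from. C1 and C5 are bridgehead carbons joined by three bridges: C2 alone, the pair C7 and C4, and two methylene carbons. C1, C7, C4, C5 and the two methylene carbons make a six-membered ring, and C2 links C1 and C5 as a one-atom bridge carrying the carbonyl group. Each two-atom bridge closes a five-membered ring with C1, C2 and C5. Removing the one-atom bridge leaves the six-membered ring whole, so one molecule becomes two.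

One set of arrows does the electron bookkeeping: the pair of C5-C2 goes into C5-C4, the double-bond pair of C4-C7 goes into C7-C1, and the pair of C1-C2 stays on C2 as the lone pair of carbon monoxide, while a lone pair of O3 supplies the third carbon-oxygen bond. The methyl group stays on C7 and the phenoxy group stays on C4, and the bonds to both groups are untouched. The phenyl ring and the two methylene carbons keep their bonds as well. C1 and C5 are stereocentres in the reactant and each keeps its hydrogen; in the product each is a double-bond carbon, so both stereocentres are gone. The double bonds C7-C1 and C5-C4 are linked through C4-C7, and the six-membered ring of `CC1=CCCC=C1Oc1ccccc1` is a conjugated diene.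

Each number in a solvent rests on single points at the gas-phase geometries, in electronic energy at B3LYP-D3(BJ)/def2-SVP, and is set against the gas phase; the barrier is counted from the minimum at the reactant end of the path; up to 0.5 kcal/mol counts as about the same. The calculation gives this step a barrier of 33.8 kcal/mol in the gas phase. For acetonitrile, the conductor-like model raises the barrier by 1.9 kcal/mol; SMD raises it by 2.8 kcal/mol. For toluene, the conductor-like model raises the barrier by 1.0 kcal/mol; SMD raises it by 2.0 kcal/mol. Acetonitrile leaves the barrier 0.9 kcal/mol above where toluene leaves it, both in the conductor-like model. By charge is meant the IAO charge. The labelled atoms are the bridgehead carbons C1 and C5, C2 and O3 of the carbonyl group, and C4 and C7 of the ring double bond; at them C5-C2 and C1-C2 break, C5-C4 and C7-C1 rise to double bonds, C4-C7 drops to a single bond, and C2-O3 becomes the triple bond of carbon monoxide. At the transition state the labelled atoms bear 0.41 e less charge, signs aside, than at the reactant end of the path. Of every 100 steps computed alike whose labelled atoms bear over 0.10 e less charge, signs aside, at the transition state, acetonitrile in the conductor-like model lowers the barrier in 31, leaves it about the same in 36 and raises it in 33: this step is one of the 33 with the higher barrier; in SMD acetonitrile raises this step's barrier.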